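In the ylide `[CH3:9][CH2:4][N+:5](C)(C)[CH-:7][c:2]1cccc(F)c1`, the positively charged nitrogen N5 carries two methyl groups, an ethyl group and the negatively charged carbon C7, and C7 carries one hydrogen and an aryl ring, attached through C2, with a fluorine meta to C2. The step as drawn is `C[N+:5](C)([CH2:4][CH3:9])[CH-:7][c:2]1cccc(F)c1>>[CH2:9]=[CH2:4].C[N:5](C)[CH2:7][c:2]1cccc(F)c1`. As drawn, from left to right, this step is an alpha',beta elimination of a free ammonium ylide over five centres, the ylide carbon taking the beta hydrogen, giving an alkene and a tertiary amine. The ethyl group supplies C4, the methylene carbon on N5, and C9, the methyl carbon that holds H9. The reacting atoms form a chain in the ylide: C7 is bonded to N5, N5 to C4, C4 to C9 and C9 to H9. H9 passes from C9 to C7: the H9-C9 bond breaks and the H9-C7 bond forms. The C4-N5 bond breaks as well. C4-C9 rises to a double bond, and the two carbons leave as ethene, `[CH2:9]=[CH2:4]`. The other product is the neutral amine `C[N:5](C)[CH2:7][c:2]1cccc(F)c1`, in which C7 is a methylene carbon bearing the former H9 and the aryl ring. Each barrier stands above the reactant at its lowest located minimum; nothing was optimised in a solvent model: the gas-phase geometries are kept, and the energy in such a model is computed on them as they are; barriers are told in electronic energy, at B3LYP-D3(BJ)/def2-SVP. For this step a barrier of 9.6 kcal/mol in the gas phase stands beside one of 17.5 kcal/mol in a conductor-like polarizable continuum model of acetonitrile: a change of +7.9 kcal/mol. Looking at all 35 counted steps of this class, the same change of medium shifts the barrier by +6.3 kcal/mol in the median, and by +4.5 kcal/mol to +7.9 kcal/mol in eight of ten; this step is one of the counted; it lies at the upper edge of that span. As for a further step of this class, the estimate of the barrier in the conductor-like model of acetonitrile is the value in the gas phase plus 6.3 kcal/mol, in most cases within 1.8 kcal/mol, the farthest that the span runs from its median; the margin tells how well the one medium's barrier can stand in for the other's, nothing on the continuum model's accuracy. This step's barrier by the rule is 9.6 kcal/mol plus 6.3 kcal/mol, which is 15.9 kcal/mol; the calculation in the conductor-like model of acetonitrile gives 17.5 kcal/mol; the two lie 1.6 kcal/mol apart, inside the margin; without the 6.3 kcal/mol of the rule the gap is 7.9 kcal/mol.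

How often such an estimate holds was counted on some computed cases of the class; for further cases it may hold less often.

With the geometries unchanged, a better level, ωB97M-V/def2-TZVP, gives this step a gas-phase barrier of 19.5 kcal/mol.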